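On the board we have the parent ketene `C=[C:1]=[O:9]` and a substituted ketene, and we begin with the groups on the reacting atoms. In the chloro member the partner is `C[C:2](Cl)=[C:5]=O`, where C2 carries a methyl group and a chlorine. In the methyl member the partner is `C[C:2](C)=[C:5]=O`, where C2 carries two methyl groups. The one change is chlorine in place of a methyl group, and it stands directly on C2, an atom that gains a bond. C5 is the neighbour of C2 in the same partner, while C1 and O9 belong to the parent ketene. C2-C1 forms and C5-O9 forms. The drawn products are `C=C1OC(=O)[C@]1(C)Cl` and `C=C1OC(=O)C1(C)C`. Each of them holds a four-membered ring.

What would we look for before any calculation? The forecaster reasoned that the substituted ketene would serve at once as electrophile through C5 and as nucleophile through C2. The forecaster reasoned that a methyl group would donate electron density, raising the nucleophilicity of C2 and blunting the electrophilicity of C5. The forecaster thought that chlorine would pull electron density inductively and make C5 a better electrophile. Its lone pairs should also stabilise the transition structure by donating into positive character developing at C2. The forecaster judged that this would more than compensate for some lost nucleophilicity at C2. The forecaster expected the chloro member to have the lower barrier by a clear margin.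

The level is ωB97M-V/def2-TZVP//B3LYP-D3(BJ)/def2-SVP in the gas phase and the energies are given in electronic energy, unless something else is named; a barrier is counted from the separated molecules. Now the order of the two members. The blind forecast that the chloro member would have the lower barrier does not hold: the barrier in electronic energy above the separated molecules at ωB97M-V/def2-TZVP//B3LYP-D3(BJ)/def2-SVP in the gas phase for the methyl member, 18.2 kcal/mol, is lower than that for the chloro member, 19.3 kcal/mol. Then the size of the gap: the blind forecast of 2.5 kcal/mol for the gap by which the chloro member would lie below the other, both barriers taken in electronic energy above the separated molecules at ωB97M-V/def2-TZVP//B3LYP-D3(BJ)/def2-SVP in the gas phase, came out 3.6 kcal/mol too large. Read from one member to the other, the barrier in electronic energy above the separated molecules at ωB97M-V/def2-TZVP//B3LYP-D3(BJ)/def2-SVP in the gas phase of the methyl member lies 1.1 kcal/mol below that of the chloro member.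

We turn to the two transition states and take the bonds one at a time. The bond orders are of Wiberg's kind, in the IAO basis, at B3LYP-D3(BJ)/def2-SVP. The changed group stands on C2. The bond to ask about now is C2-C1, the one that C2 gains. The share of its change in bond order that C2-C1 has made at the transition state of the methyl member, 67%, is larger than that at the transition state of the chloro member, 57%. Within each member we set this bond beside the other forming bond. In the optimised structures, at the transition state of the chloro member, C5-O9 is less advanced than C2-C1, and at the transition state of the methyl member, C2-C1 is further along than C5-O9. Now C5-O9, at the neighbour of C2, and the evenness of the two forming bonds. The two members are about the same in the share of its change in bond order that C5-O9 has made and the synchronicity, all at the transition state. Taking both forming bonds in one figure, the mean share of their change in bond order that the two forming bonds have made at the transition state of the chloro member, 34%, is smaller than that at the transition state of the methyl member, 40%. As for the place of the saddle point on the path, the transition state is early in both members. Where does each step end? The reaction energy in electronic energy between the separate, relaxed molecules of the two sides at ωB97M-V/def2-TZVP//B3LYP-D3(BJ)/def2-SVP in the gas phase for the methyl member, -31.4 kcal/mol, is higher than that for the chloro member, -32.7 kcal/mol. One last look at the barriers: the barrier in electronic energy above the separated molecules at B3LYP-D3(BJ)/def2-SVP in the gas phase for the chloro member, 16.8 kcal/mol, and that for the methyl member, 17.8 kcal/mol, are about the same.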